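Question: which bonds are made and which are changed in `C[CH:9]=[CH2:4].O=[C:3]=[N:6]O>>C[CH:9]1[C:3](=O)[N:6](O)[CH2:4]1`, and what stands at the reacting atoms?

This step is classed by the bonds that change in it: a carbon-carbon bond forms, a carbon-nitrogen bond forms, a carbon-carbon double bond becomes a single bond and a carbon-nitrogen double bond becomes a single bond; the other members are steps that start from two molecules, taken from a public data set and computed anew, that share this pattern. The class takes in which changing bonds share an atom and leaves out all else in a structure; in size the members go up to 10 non-hydrogen atoms.

C9-C3 and C4-N6 are the two bonds to make, and nothing is broken outright. C9-C4 drops to a single bond, and N6-C3 drops to a single bond. One molecule, `[CH2:4]=[CH:9]C`, is propene, a three-carbon alkene whose double bond joins C9 and C4. C9 bears a methyl group and one hydrogen; C4 is a methylene end with two hydrogens. The partner, `O=[C:3]=[N:6]O`, is hydroxy isocyanate, a neutral chain in which C3 stands between a doubly bonded oxygen and a doubly bonded N6 and bears no hydrogen. N6 carries a hydroxyl group and has no hydrogen of its own. Neither molecule has a formal charge. The pairing of the ends is specific: the methyl-bearing carbon bonds to the carbon of the isocyanate, and the methylene end bonds to its nitrogen. The product, `C[CH:9]1[CH2:4][N:6](O)[C:3]1=O`, is a four-membered lactam: its new ring runs C9, C3, N6, C4, with the methyl group and one hydrogen on C9, the carbonyl oxygen on C3, the hydroxyl group on N6 and two hydrogens on C4.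

The two barriers are taken from the separated molecules; one level serves throughout, B3LYP-D3(BJ)/def2-SVP, for geometries and harmonic frequencies too; free energies are for ideal gases at 1 atm each, 298.15 K; in this class two molecules meet at the saddle point. A Gibbs free energy of activation adds to the electronic barrier the changes in zero-point energy, thermal enthalpy and, times minus the temperature, entropy. +14.4 kcal/mol: that is the correction of this step, whose barrier is 18.4 kcal/mol in electronic energy and 32.8 kcal/mol in free energy. The entropy term alone comes to +13.6 kcal/mol: at the saddle point two molecules move as one unit, and free motion has turned into vibration. 82 steps counted for the class: a median correction of +13.4 kcal/mol, four in five between +12.1 kcal/mol and +14.4 kcal/mol; this step's correction lies at the upper end of that range. An estimate for a further step of the class: its electronic barrier and 13.4 kcal/mol on top, give or take 1.3 kcal/mol; at least four counted steps in five bear that out. The rule's answer for this step is 31.8 kcal/mol, the calculated barrier 32.8 kcal/mol; they part by 1.0 kcal/mol: inside the margin.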